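`COC[C@:4]1(C)[CH2:6][C:2](=O)[O:9]1`

Two groups sit on C4 of `COC[C@:4]1(C)[CH2:6][C:2](=O)[O:9]1`: a methyl group and a methoxymethyl group, whose ether oxygen stands one carbon away from C4. C4 also carries the ring oxygen O9 and the methylene carbon C6, so four different substituents meet there, and the structure is drawn with a defined configuration at that centre. The molecule contains a single four-membered ring. Going round it, the atoms are C4, C6, C2 and O9, and the circuit closes at C4. C2 is the carbonyl carbon: it bears an exocyclic oxygen through a double bond and is joined to O9 by a single bond, so the ester group lies within the ring. C6 carries two hydrogens and no other substituent. Neither the methyl group nor the methoxymethyl group is attached to C2 or to C6; both stand on the ring carbon that is bonded to O9.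

The step as drawn takes this ring apart into two molecules, `[CH2:6]=[C:4](C)COC` and `O=[C:2]=[O:9]`. C6-C2 breaks and C4-O9 breaks, while C6-C4 rises to a double bond and O9-C2 rises to a double bond. C2 leaves with both of its oxygens, the exocyclic one and O9, as carbon dioxide. C4 and C6 stay in the other product as the two carbons of an alkene. C6 ends up as a terminal methylene end. C4 keeps the methyl group and the methoxymethyl group, so both stand on the same alkene carbon, and with three substituents C4 is no longer a stereocentre. The ether oxygen and its methyl group are carried into the alkene unchanged.

This reaction's class has a card, which rests on 30 reactions of our own computing; each is, as drawn, a loss of carbon dioxide from a beta-lactone ([2+2] cycloreversion to an alkene), and has a path that joins its two ends; all of them start from a 4,4-disubstituted beta-lactone, and vary in the group on the ring carbon of the beta-lactone that bears the ring oxygen and a methyl group. The level is ωB97M-V/def2-TZVP//B3LYP-D3(BJ)/def2-SVP in the gas phase, the energies are electronic, and a barrier counts from the minimum at the reactant end of the path. From 36.6 kcal/mol to 41.0 kcal/mol run the middle eight tenths of the card's barriers; the median of all is 38.9 kcal/mol. As an estimate for a member left out, the median of the others has a mean absolute error of 1.5 kcal/mol; for 70% of the members it lies within two kcal/mol. Left out in its turn, this reaction is given 38.9 kcal/mol. Calculated, the barrier is 38.7 kcal/mol. That lies inside the span of the card's middle eight tenths. At 0.2 kcal/mol too high, the estimate's miss is smaller than the card's mean error of 1.5 kcal/mol. At the saddle point, for C6-C2 the card's middle eight tenths run from 1.69 Å to 1.76 Å, the card's estimate is 1.73 Å, the calculated length 1.74 Å; for C4-O9 the card's middle eight tenths run from 2.18 Å to 2.29 Å, the card's estimate is 2.23 Å, the calculated length 2.22 Å. Judged by how far the bond changes have come, the transition state is central.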